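What has to be known about this rearrangement, and what can be read from the drawing alone? Start at the reactant end, with every bond still as drawn. The reactant is `O[CH:7]1CC[N+:1]1([O-:4])[OH:6]`, a four-membered ring that holds N1 and C7 side by side. N1 carries a formal positive charge, the negatively charged O4 and the hydroxyl oxygen O6. C7 carries a hydroxyl group of its own. The product is `O[CH:7](CC[N:1]=[O:4])[OH:6]`, an open chain.

Comparing the two drawings gives the list of changes. C7-N1 breaks, and the ring opens with it. O6-N1 breaks. C7-O6 forms, so that C7 ends with two hydroxyl groups. N1-O4 rises to a double bond. The hydroxyl group on N1 thus moves to the neighbouring carbon, and N1, C7 and O6 make up a three-membered ring at the transition state, with O4 outside it.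

The drawings leave several things open. Where along the path does the transition state lie? How far has each of the three bonds come there? Do the changes run in one go, or is there a pause between them? And how high is the climb?

Two conventions are needed at this point. For the energies, barriers are counted from the minimum at the reactant end of the path; unless something else is named they are given in electronic energy, in the gas phase, at B3LYP-D3(BJ)/def2-SVP. For the bonds, the bond orders are of Wiberg's kind, in the IAO basis.

Now onto the path, to its middle, where the thing to look at is the triangle of N1, C7 and O6: 50% into the stretch of the path in which the bonds change, the electronic energy at B3LYP-D3(BJ)/def2-SVP in the gas phase stands at 41.7 kcal/mol above the minimum at the reactant end of the path; C7-O6 is 2.31 Å long (bond order 0.09), C7-N1 is 2.08 Å long (0.40), O6-N1 is 1.84 Å long (0.54).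

Where is the top from here? In the calculation, the transition state lies at 56% of the stretch of the path in which the bonds change, and judged by how far the bond changes have come, the transition state is central.

Which of the bonds has come how far at that top? For the ring bond against the new bond, at the transition state, C7-O6 is less advanced than C7-N1. For the bond that holds the migrating hydroxyl group, at the transition state, O6-N1 is further along than C7-O6.

Is there any pause along the way? The computed path answers that along the path the bonds change in one stage.

How high is the top? The saddle point stands for a 44.7 kcal/mol barrier in electronic energy above the minimum at the reactant end of the path at B3LYP-D3(BJ)/def2-SVP in the gas phase. A single-point energy on the same geometry yields a 52.6 kcal/mol barrier in electronic energy above the minimum at the reactant end of the path at ωB97M-V/def2-TZVP//B3LYP-D3(BJ)/def2-SVP in the gas phase.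

What remains to be checked is the far end, where the question is whether O6 has settled on C7 and what is left between N1 and its two former partners: 99% into the stretch of the path in which the bonds change, the electronic energy at B3LYP-D3(BJ)/def2-SVP in the gas phase stands at 18.4 kcal/mol below the minimum at the reactant end of the path; C7-O6 is 1.50 Å long (bond order 0.89), C7-N1 is 2.50 Å long (0.01), O6-N1 is 2.27 Å long (0.07).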